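Which bonds does the step `C/[N:6]=[C:7](\C)[O:2][c:3]1ccc(F)cc1>>C[N:6]([C:7](C)=[O:2])[c:3]1ccc(F)cc1` make and break, between which labelled atoms, and what stands at those atoms on each side?

As drawn, from left to right, this step is a Chapman rearrangement.

C3-N6 forms and C3-O2 breaks: the ring carbon C3 passes from O2 to N6. The reactant is an aryl imidate, and neither it nor the product carries a formal charge. In the reactant, C7 bears a methyl group, a double bond to N6 and a single bond to O2. N6 carries a methyl group of its own, and O2 links C7 to C3, a carbon of a six-membered benzene ring with a fluorine para to C3. The product, an isomer of the reactant, is an amide. In it, O2 is bonded to C7 alone, and N6 bears three carbons: its methyl carbon, C7 and C3. C7-N6 drops to a single bond, and O2-C7 rises to a double bond. Counted from the reacting atoms, O2 has two neighbours on the left and one on the right, and N6 has two on the left and three on the right.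

Each reaction energy is taken between the reactant and the product, each at its lowest located minimum; electronic energies in the gas phase are used throughout; one set of geometries, optimised at B3LYP-D3(BJ)/def2-SVP, serves both levels. This step's reaction energy reads -21.3 kcal/mol at B3LYP-D3(BJ)/def2-SVP and -20.0 kcal/mol at ωB97M-V/def2-TZVP; the shift is +1.3 kcal/mol. In this class, with 151 steps counted, shifts run from 0.0 kcal/mol to +2.1 kcal/mol in eight cases of ten, with a median of +1.2 kcal/mol; among those counted, this step lies inside that span. As to a further step of the class, add 1.2 kcal/mol to the value at B3LYP-D3(BJ)/def2-SVP, and the result estimates its reaction energy at ωB97M-V/def2-TZVP, usually to within 1.2 kcal/mol (how far the span above reaches from its median); such a margin covers the move from one level to the other and says nothing of the error left at the second. Worked on this step, -21.3 kcal/mol plus 1.2 kcal/mol makes -20.1 kcal/mol; the calculation at ωB97M-V/def2-TZVP has -20.0 kcal/mol, a gap of 0.1 kcal/mol, inside the margin.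

How often such an estimate holds was counted on some computed cases of the class; for further cases it may hold less often.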